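In `C[N:9]([CH:4]=[O:6])[CH2:3]O>>C/[N:9]=[CH:4]/[O:6][CH2:3]O` the nitrogen N9 carries a methyl group, C3 is a methylene carbon with a hydroxyl group, and C4 bears one hydrogen and a double bond to O6. A carbon-oxygen bond forms, a carbon-nitrogen bond breaks, a carbon-nitrogen single bond becomes a double bond and a carbon-oxygen double bond becomes a single bond: this step and the other members of its class, steps that start from one molecule, taken from two public data sets and computed anew, share this pattern of bonds. In the steps of one class the same bonds change and the same ones share an atom; the members have at most 10 non-hydrogen atoms.

What is the starting molecule? `C[N:9]([CH:4]=[O:6])[CH2:3]O` is a formamide. C4 is its formyl carbon, and N9 is a tertiary amide nitrogen with three single bonds as drawn, to C4, to C3 and to the methyl carbon. O6 is a terminal oxygen, bonded to C4 alone. C3 stands between N9 and the hydroxyl oxygen, a carbon with one nitrogen and one oxygen on it.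

Which bonds change between the labelled atoms? C3-N9 breaks and C3-O6 forms: C3, with its hydroxyl group and two hydrogens, passes from the nitrogen to the oxygen of the formyl group. N9-C4 rises to a double bond, and C4-O6 drops to a single bond.

Which atoms take part at the saddle point? There the reacting atoms C3, N9, C4 and O6 form a ring of four atoms.

What is new in `C/[N:9]=[CH:4]/[O:6][CH2:3]O`? It is an imidate. N9 is now bonded to two carbons, and C3 now carries two oxygens, O6 and the hydroxyl oxygen.

Both barriers are electronic energies in the gas phase, counted from the minimum at the reactant end of the path, on geometries from B3LYP-D3(BJ)/def2-SVP.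

Between B3LYP/def2-SVP and B3LYP-D3(BJ)/def2-SVP this step's barrier moves by +0.5 kcal/mol: from 62.2 kcal/mol to 62.7 kcal/mol. For that change the class's median is +0.3 kcal/mol over 122 steps computed alike; eight of ten lie between -0.5 kcal/mol and +1.0 kcal/mol; this step lies inside that span.

A small median move, +0.3 kcal/mol: the allowance is what to mind; for a next step of this class computed alike, add the class's median to its barrier at B3LYP/def2-SVP and allow 0.8 kcal/mol either way for the barrier at B3LYP-D3(BJ)/def2-SVP: eight of ten or more of the counted steps lay inside. For this step the sum of 62.2 kcal/mol and the median is 62.5 kcal/mol; the barrier at B3LYP-D3(BJ)/def2-SVP is 62.7 kcal/mol, 0.2 kcal/mol away, within the allowance; without the median the distance is 0.5 kcal/mol. This step is itself among the 122 steps counted.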